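Here is the step on the board today, so read it slowly with me: `F/[CH:8]=[CH:2]/[CH:3]=[CH2:1].C/[CH:4]=[CH:9]/C=O>>C[C@H:4]1[C@H:8](F)[CH:2]=[CH:3][CH2:1][C@@H:9]1C=O`. The forecaster's first thought went to the aldehyde group on C9: it would pull electron density out of the double bond beside it, and the other molecule would have to supply the electrons. The step drawn here, read from left to right, is a Diels-Alder reaction. Partner A is `[CH2:1]=[CH:3]/[CH:2]=[CH:8]/F`, which bears C1, C2, C3 and C8, and partner B is `C/[CH:4]=[CH:9]/C=O`, which bears C4 and C9.

What can you read straight off the drawing? Partner A carries fluorine on C8, and its other end, C1, is a bare methylene. Partner B carries the methyl group on C4 and the formyl group on C9. C1-C9 and C8-C4 form, and they close a six-membered ring in the product. C3-C2 rises to a double bond, while C1-C3, C2-C8 and C9-C4 each drop to a single bond.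

So which new bond would you bet on? The forecaster reasoned that C8-C4 would trail, since it would join two substituted carbons. The forecaster reasoned that C1-C9 would be the more advanced bond, since it would link an unsubstituted end to C9, which it mistook for the carbon most polarised by the carbonyl (in an enal the electrophilic end of the double bond is the β carbon, here C4). It expected a moderately uneven transition state, with C1-C9 the shorter of the two. Both bonds should remain distant from their final single-bond length, so the forecaster concluded that the transition state would be central.

And the barrier? The forecaster reasoned that the methyl group on partner B would push the barrier up, and that pairing the fluorine-bearing carbon with the methyl carbon would push it up further.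

Now open the calculation. Its saddle point has a single imaginary frequency of 455i cm-1, and the path runs in one stage. The reacting atoms form a ring of six atoms there, in the endo form, with the aldehyde carbonyl s-cis to the C9-C4 double bond.

How long are the two forming bonds? The optimised structure has C1-C9 at 2.42 Å at the transition state. The forecast of 2.15 Å for C1-C9 turned out 0.27 Å too short. Turn now to the bond between the fluorine-bearing carbon and the methyl-bearing carbon, where you find C8-C4 at 2.10 Å. The forecast of 2.35 Å for C8-C4 turned out 0.25 Å too long. For a yardstick, take the other end of the path, with C1-C9 at 1.56 Å at the product end of the path and C8-C4 at 1.53 Å.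

How far have the bonds come at the saddle point? You need one definition here: by bond order is meant the Wiberg bond order in the IAO basis, by charge the IAO charge, at B3LYP-D3(BJ)/def2-SVP. The two forming bonds show a C1-C9 bond order of 0.27 at the transition state and a C8-C4 bond order of 0.42. Put as progress, C1-C9 has covered 28% of the way to its product bond order, and C8-C4 has covered 43% of the way to its product bond order. On average the two forming bonds stand at 35% of their change in bond order. The same structure has a synchronicity of 0.78 at the transition state. The blind forecast that the transition state would be central does not hold: this is an early transition state. At the transition state, C8-C4 is further along than C1-C9.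

Which way has charge moved between the partners by this point? Partner A has given up 0.09 e of charge at the transition state, and partner B has taken up 0.09 e of charge at the transition state. What about the frontier orbitals of the two molecules? In the calculation, the gap from the HOMO of partner A to the LUMO of partner B at B3LYP-D3(BJ)/def2-SVP, 4.7 eV, is smaller than the gap from the HOMO of partner B to the LUMO of partner A at B3LYP-D3(BJ)/def2-SVP, 6.0 eV.

That leaves the energy, and you need the ground rules for it: here the level is ωB97M-V/def2-TZVP//B3LYP-D3(BJ)/def2-SVP in the gas phase, energies are told in enthalpy and a barrier is measured from the separated molecules, save where something else is named. Across the whole step the calculation gives a -40.1 kcal/mol reaction energy at ωB97M-V/def2-TZVP//B3LYP-D3(BJ)/def2-SVP in the gas phase, in enthalpy, between the separate, relaxed molecules of the two sides. How high is the climb on the way there? With the saddle point and the minima on both sides kept as optimised at B3LYP-D3(BJ)/def2-SVP, the barrier in enthalpy above the separated molecules in the gas phase comes to 13.3 kcal/mol at B3LYP-D3(BJ)/def2-SVP, 18.2 kcal/mol at B3LYP-D3(BJ)/def2-TZVP, 19.0 kcal/mol at M06-2X/def2-TZVP, 21.9 kcal/mol at ωB97X-D/def2-TZVP and 20.1 kcal/mol at ωB97M-V/def2-TZVP. The blind forecast of 22.5 kcal/mol for the barrier in enthalpy above the separated molecules at ωB97M-V/def2-TZVP//B3LYP-D3(BJ)/def2-SVP in the gas phase turned out 2.4 kcal/mol too high.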